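Start with what is drawn, before any number. One molecule, `c1ccc(-[c:5]2o[cH:1][cH:7][cH:4]2)cc1`, is a five-membered ring holding one oxygen, and the two carbons beside that oxygen are unalike: C5 carries a phenyl ring, while C1 carries a hydrogen. The other molecule, `FC(F)C[CH:9]=[O:3]`, is an aldehyde: C9 is double-bonded to O3 and also holds a hydrogen and a methylene group leading to a difluoromethyl end. C1 and C5 are the ring ends that can take up C9 and O3, and the two ends of the aldehyde can be paired with them in two ways.

One pairing goes by the name meta: C1-C9 and C5-O3 form, as in `c1ccc(-[c:5]2o[cH:1][cH:7][cH:4]2)cc1.FC(F)C[CH:9]=[O:3]>>FC(F)C[C@@H:9]1[C@H:1]2O[C@:5](c3ccccc3)([CH:4]=[CH:7]2)[O:3]1`. The other goes by the name ortho: C5-C9 and C1-O3 form, as in `c1ccc(-[c:5]2o[cH:1][cH:7][cH:4]2)cc1.FC(F)C[CH:9]=[O:3]>>FC(F)C[C@H:9]1[C@@:5]2(c3ccccc3)O[C@H:1]([CH:7]=[CH:4]2)[O:3]1`. Each pairing also comes in two forms, endo and exo, with the same bonds forming, as in `c1ccc(-[c:5]2o[cH:1][cH:7][cH:4]2)cc1.FC(F)C[CH:9]=[O:3]>>FC(F)C[C@H:9]1[C@:5]2(c3ccccc3)O[C@@H:1]([CH:7]=[CH:4]2)[O:3]1` and `c1ccc(-[c:5]2o[cH:1][cH:7][cH:4]2)cc1.FC(F)C[CH:9]=[O:3]>>FC(F)C[C@H:9]1[C@H:1]2O[C@:5](c3ccccc3)([CH:4]=[CH:7]2)[O:3]1`. That makes four paths. At each transition state the reacting atoms form a ring of six atoms. Across the drawn change, C9-O3 drops to a single bond, C7-C4 gains double-bond character, and C1-C7 and C4-C5 drop to single bonds.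

What has to be known before anything can be said about these four? How long are the new bonds at each saddle point, how far have they come, and how high does each saddle point lie above the common start? A claim about progress needs a measure, and here the bond orders are of Wiberg's kind, in the IAO basis, at B3LYP-D3(BJ)/def2-SVP. For the energies, the level is ωB97M-V/def2-TZVP//B3LYP-D3(BJ)/def2-SVP in the gas phase, the energies are given in electronic energy and a barrier is counted from the separated molecules, unless something else is named.

Take the endo meta path. Its optimised saddle point shows lengths of 1.76 Å for C1-C9 and 2.06 Å for C5-O3 at the transition state of the endo meta path. In the calculation, the two forming bonds have made 55% of their change in bond order on average. This path has a 22.7 kcal/mol barrier in electronic energy above the separated molecules at ωB97M-V/def2-TZVP//B3LYP-D3(BJ)/def2-SVP in the gas phase on the endo meta path.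

Now the atoms paired the other way. The exo ortho saddle point shows lengths of 1.92 Å for C5-C9 and 1.93 Å for C1-O3 at the transition state of the exo ortho path. Computed progress gives this: the two forming bonds have made 53% of their change in bond order on average. This path has a 22.6 kcal/mol barrier in electronic energy above the separated molecules at ωB97M-V/def2-TZVP//B3LYP-D3(BJ)/def2-SVP in the gas phase on the exo ortho path.

Does the endo form of that pairing look any different? Its saddle point shows lengths of 1.90 Å for C5-C9 and 1.93 Å for C1-O3 at the transition state of the endo ortho path. Here the two forming bonds have made 54% of their change in bond order on average. This path has a 23.6 kcal/mol barrier in electronic energy above the separated molecules at ωB97M-V/def2-TZVP//B3LYP-D3(BJ)/def2-SVP in the gas phase on the endo ortho path.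

The exo meta path remains. Its saddle point shows lengths of 1.78 Å for C1-C9 and 2.08 Å for C5-O3 at the transition state of the exo meta path. On this path the two forming bonds have made 53% of their change in bond order on average. It has a 21.6 kcal/mol barrier in electronic energy above the separated molecules at ωB97M-V/def2-TZVP//B3LYP-D3(BJ)/def2-SVP in the gas phase on the exo meta path.

Can one path be singled out from these four values? Across the series the calculation finds a range of 2.0 kcal/mol between the lowest and the highest value of the barrier in electronic energy above the separated molecules at ωB97M-V/def2-TZVP//B3LYP-D3(BJ)/def2-SVP in the gas phase in the series. Set the two exo paths side by side: the barrier in electronic energy above the separated molecules at ωB97M-V/def2-TZVP//B3LYP-D3(BJ)/def2-SVP in the gas phase of the exo ortho path and that of the exo meta path lie 1.0 kcal/mol apart, which counts as about the same. On the verdict, the exo meta path and the exo ortho path lie too close to name a winner. What of endo against exo within the meta pairing? There, the barrier in electronic energy above the separated molecules at ωB97M-V/def2-TZVP//B3LYP-D3(BJ)/def2-SVP in the gas phase on the endo meta path, 22.7 kcal/mol, is higher than that on the exo meta path, 21.6 kcal/mol. And within the ortho pairing, the barrier in electronic energy above the separated molecules at ωB97M-V/def2-TZVP//B3LYP-D3(BJ)/def2-SVP in the gas phase on the exo ortho path, 22.6 kcal/mol, and that on the endo ortho path, 23.6 kcal/mol, are about the same.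

What separates the transition states themselves? Take their place along the path: the transition state is central in all four paths. Do the two new bonds keep pace with each other? For that, in rising order of the synchronicity at the transition state: the exo meta path, 0.66, and the endo meta path, 0.67, about the same; the endo ortho path, 0.86, and the exo ortho path, 0.86, about the same. Which bond has come further on the meta paths? Here at the transition state of the endo meta path, C1-C9 is further along than C5-O3, and at the transition state of the exo meta path, C5-O3 is less advanced than C1-C9.

What about the products on the far side of these saddle points? The relaxed end points give this order: in rising order of the reaction energy in electronic energy between the separate, relaxed molecules of the two sides at ωB97M-V/def2-TZVP//B3LYP-D3(BJ)/def2-SVP in the gas phase: the exo ortho path, 0.1 kcal/mol, and the exo meta path, 0.4 kcal/mol, and the endo meta path, 1.1 kcal/mol, about the same; the endo ortho path, 2.6 kcal/mol.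

How far do the two exo barriers hang on the energy method? The exo meta path has a 20.0 kcal/mol barrier in electronic energy above the separated molecules at B3LYP-D3(BJ)/def2-SVP in the gas phase on the exo meta path. The exo ortho path has a 23.1 kcal/mol barrier in electronic energy above the separated molecules at B3LYP-D3(BJ)/def2-SVP in the gas phase on the exo ortho path.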